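`O=[N+]([O-])c1ccc([C:2]#[N+:5][O-:7])cc1.COC(=O)[C:6]#[C:9]C(F)(F)F`

The bonds to be made are C2-C6 and O7-C9, in this step: `O=[N+]([O-])c1ccc([C:2]#[N+:5][O-:7])cc1.COC(=O)[C:6]#[C:9]C(F)(F)F>>COC(=O)[c:6]1[c:2](-c2ccc([N+](=O)[O-])cc2)[n:5][o:7][c:9]1C(F)(F)F`

The step drawn here, read from left to right, is a 1,3-dipolar cycloaddition of a nitrile oxide to an alkyne.

What are the two molecules on the left? The first is the nitrile oxide. Its chain of C2, N5 and O7 has a triple bond C2-N5 and a single bond N5-O7, with a positive formal charge on N5 and a negative one on O7. C2 bears a phenyl ring, and a nitro group stands para to C2 on that ring.

The second is the alkyne, in which C6 and C9 share a triple bond. C6 bears a methyl ester group, and C9 bears a trifluoromethyl group.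

What stands on the right? There is a single molecule, built on a five-membered ring that holds one nitrogen and one oxygen. Its ring atoms run C2, N5, O7, C9, C6 and back to C2.

Which end of the alkyne meets which end of the nitrile oxide? The new bond C2-C6 joins the carbon bearing the phenyl ring to the carbon bearing the ester group. The new bond O7-C9 joins the oxygen to the carbon bearing the trifluoromethyl group.

What is gone from the left side? No bond breaks as drawn. C2-N5 and C6-C9 are triple bonds on the left, and on the right both are ring bonds. The formal charges on N5 and O7 are gone as well.

Energies, geometries and harmonic frequencies alike come from B3LYP-D3(BJ)/def2-SVP, gas phase; throughout this class two molecules become one; each reaction energy is the difference between the separate, relaxed molecules of the two sides: what the product side has, less what the reactant side has; free energies are for ideal gases at 298.15 K, each species at 1 atm. For this step the calculation gives a reaction energy of -84.5 kcal/mol in electronic energy and of -64.4 kcal/mol in free energy: its correction is +20.1 kcal/mol. Two molecules end as one, so free motion has turned into vibration: the entropy term alone comes to +17.2 kcal/mol; the rest of the correction, +2.9 kcal/mol, is zero-point energy and thermal enthalpy.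

Taking every class together, over 22,021 computed steps in which two molecules become one, none larger than 28 non-hydrogen atoms, the median of the corrections is +18.1 kcal/mol and four in five fall between +16.1 kcal/mol and +19.7 kcal/mol; so a step of no known class is estimated by its electronic reaction energy plus 18.1 kcal/mol, with 2.0 kcal/mol as the margin. That count is mostly of cycloadditions, though, and a whole class of any kind can lie outside its margin, often at about 15 kcal/mol. In this one class 231 steps are counted: median correction +18.6 kcal/mol, four fifths of them between +17.1 kcal/mol and +20.4 kcal/mol; this step lies inside that range. Knowing the class sharpens the estimate: add 18.6 kcal/mol to the electronic reaction energy of a further step to reach the one in free energy, margin 1.8 kcal/mol (how far that range reaches from its median); such a margin covers the correction alone and says nothing of how accurate either reaction energy is.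

On this step the coarser rule gives -66.4 kcal/mol against -64.4 kcal/mol computed: 2.0 kcal/mol apart, inside the coarser rule's margin of 2.0 kcal/mol. With the class's median instead, -84.5 kcal/mol plus 18.6 kcal/mol makes -65.9 kcal/mol, 1.5 kcal/mol away from the computed -64.4 kcal/mol, inside the class's margin of 1.8 kcal/mol; the nearer estimate is the class's.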